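`CO[C:2]1=[CH:3][C@@H:5](F)[C:8]1=O>>CO[C:2](/[CH:3]=[CH:5]/F)=[C:8]=O`

`COC[C@@H:5]1[CH:3]=[C:2](OC)[C:8]1=O>>COC/[CH:5]=[CH:3]/[C:2](OC)=[C:8]=O`

As drawn, from left to right, either reaction is an electrocyclic ring opening of a cyclobutenone to a vinylketene.

One change separates the two: the fluoro member has a fluorine on C5, and the methoxymethyl member has a methoxymethyl group on that same atom, bonded through its methylene carbon. Each reactant is a four-membered carbon ring of C2, C3, C5 and C8. C8 is the ketone carbon. C2 carries a methoxy group and is double-bonded to C3, which has one hydrogen. C5 is the saturated ring carbon, a stereocentre with one hydrogen besides the varied group. In both members, C8-C5 breaks and the ring opens, and no new bond forms between atoms that were unconnected. In the same step, C3-C5 rises to a double bond, C2-C3 drops to a single bond, and C8-C2 rises to a double bond. The changed group stands directly on a reacting atom: C5 is one end of the bond that breaks. Each product is an open chain. C8 is the central carbon of the ketene unit, C2 still bears the methoxy group, and the far end of the alkene, C5, bears the fluorine or the methoxymethyl group.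

No lower barrier is named where the two lie within 1.0 kcal/mol; both members' barriers are counted from the reactant at its lowest located minimum; all barriers here are electronic energies from one level, B3LYP-D3(BJ)/def2-SVP; no structure is optimised anew in the solvent model: the geometries are the gas-phase ones.

In the gas phase, the fluoro member has a barrier of 27.8 kcal/mol and the methoxymethyl member one of 29.3 kcal/mol; between the two lies a gap of 1.5 kcal/mol, the fluoro member being the lower.

In a conductor-like polarizable continuum model of acetonitrile the calculation gives 29.1 kcal/mol for the fluoro member and 30.4 kcal/mol for the methoxymethyl member: the two lie 1.3 kcal/mol apart, and the fluoro member has the lower barrier.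

Set against the gas phase, the conductor-like model of acetonitrile moves the fluoro member's barrier by +1.3 kcal/mol and the methoxymethyl member's by +1.1 kcal/mol; taken as the methoxymethyl member's barrier less the fluoro member's, the gap is +1.5 kcal/mol in the gas phase and +1.3 kcal/mol in the conductor-like model of acetonitrile, a move of 0.2 kcal/mol.

Across 350 counted pairs of 307 reactions in this class, the sizes of the moves have these medians: 1.4 kcal/mol for a barrier, 0.4 kcal/mol for a gap; for eight of ten gaps the move is 0.7 kcal/mol or less; among the 237 pairs with a called gap in the gas phase the order is the same in the conductor-like model of acetonitrile for 213, the other way round for none and too close to call for 24; this pair is among those counted.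

With a further pair of the class in view, carry the gap over from the gas phase to the conductor-like model of acetonitrile unchanged and allow 0.7 kcal/mol, which covers eight cases of ten; a single barrier is another matter: its median move, 1.4 kcal/mol, is at least twice the gap's, 0.4 kcal/mol; these numbers leave aside how near the continuum model comes to the truth.

This pair's gap moves by 0.2 kcal/mol, within the 0.7 kcal/mol that eight of ten keep; the fluoro member has the lower barrier in the gas phase and in the conductor-like model of acetonitrile alike: the order holds.

How often such an estimate holds was counted on some computed cases of the class; for further cases it may hold less often.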